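In `C[CH:1]=[C:8]=O.C1COC(C[CH:7]=[O:3])O1>>C[C@@H:1]1[C:8](=O)[O:3][C@H:7]1CC1OCCO1`, the bonds C1-C7 and C8-O3 have to be made. As drawn, from left to right, this step is a [2+2] cycloaddition of a ketene with a carbonyl compound to a beta-lactone. The ketene `C[CH:1]=[C:8]=O` carries its reacting atoms in a cumulated chain: C1 is double-bonded to C8, and C8 is double-bonded to an oxygen atom that bears no label. C1 holds a methyl group and one hydrogen, and C8 holds no hydrogen. The partner `C1COC(C[CH:7]=[O:3])O1` is an aldehyde: C7 is double-bonded to O3 and holds one hydrogen and a methylene group. That methylene group links C7 to the acetal carbon of a five-membered ring, which has two ring oxygens with a two-carbon bridge between them. This ring holds no labelled atom, and none of its bonds changes in the step. C1-C7 forms between the methyl-bearing carbon of the ketene and the aldehyde carbon. C8-O3 forms between the ketene carbon that bears the oxygen and the aldehyde oxygen. In the same step C1-C8 drops to a single bond and C7-O3 drops to a single bond. The double bond from C8 to the unlabelled oxygen stays as drawn. The product holds a new four-membered ring of C1, C8, O3 and C7, in which C8 is the carbonyl carbon of a cyclic ester group. C1 now bears the methyl group and its hydrogen, C7 bears its hydrogen and the methylene group with the five-membered ring, and each of these two atoms is drawn with a defined configuration. Electronic energies in the gas phase, barriers from the separated molecules; both levels on geometries from B3LYP-D3(BJ)/def2-SVP. This step's barrier reads 21.7 kcal/mol at B3LYP/def2-SVP and 16.8 kcal/mol at B3LYP-D3(BJ)/def2-SVP, a move by -4.9 kcal/mol. For that change the class's median is -5.8 kcal/mol over 357 steps computed alike; eight of ten lie between -7.6 kcal/mol and -4.4 kcal/mol; this step lies inside that span. Add the class's median to a barrier at B3LYP/def2-SVP: in eight of ten or more of these steps the sum lay within 1.8 kcal/mol of the barrier at B3LYP-D3(BJ)/def2-SVP; on a next step of the class allow for as much. For this step the sum is 15.9 kcal/mol and the barrier at B3LYP-D3(BJ)/def2-SVP 16.8 kcal/mol: 0.9 kcal/mol apart, within the allowance.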